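In `CO[C:2](=[CH2:6])[CH-:5][N+:8]#[C:9]c1cccc(F)c1` the reacting chain runs C6, C2, C5, N8, C9. C2 carries a methoxy group and is joined by a double bond to C6, a methylene end with two hydrogens and no other substituent. C5 sits between C2 and N8 and bears one hydrogen and the formal negative charge. N8 bears the formal positive charge, and C9, triply bonded to N8, carries a meta-fluorophenyl ring. The two ends of the chain are thus C6 and C9.

The step as drawn is `CO[C:2](=[CH2:6])[CH-:5][N+:8]#[C:9]c1cccc(F)c1>>CO[C:2]1=[CH:5][N:8]=[C:9](c2cccc(F)c2)[CH2:6]1`. As drawn, from left to right, this step is a 1,5-electrocyclisation of a C-vinyl nitrile ylide. The product `CO[C:2]1=[CH:5][N:8]=[C:9](c2cccc(F)c2)[CH2:6]1` holds a five-membered ring, with the methoxy group still on C2 and the aryl ring still on C9. Setting the two sides against each other, one new bond is needed: C9-C6 forms. C2-C6 drops to a single bond, and C5-C2 rises to a double bond. C9-N8 is drawn triple on the left and double on the right, and no formal charge remains on N8 or C5.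

Several questions are open. How long is C9-C6 at the saddle point, and how far has it come? Have the other bonds of the chain moved along with it? Does the charge change at the two ends of the new bond? How high is the climb, and where does the step end?

The optimised saddle point has a single imaginary frequency of 353i cm-1, and its structure shows C9-C6 at 2.44 Å at the transition state. The finished ring carries C9-C6 at 1.52 Å at the product end of the path. The charges are IAO charges and the bond orders are of Wiberg's kind, in the IAO basis, at B3LYP-D3(BJ)/def2-SVP. In these terms the saddle point has a bond order of 0.30 for C9-C6 at the transition state, and C9-C6 has made 25% of its change in bond order. Along the chain it shows a bond order of 1.24 for C5-C2, a bond order of 1.49 for C2-C6 and a bond order of 1.84 for C9-N8. The link drawn single on both sides of the reaction has a bond order of 1.43 for C5-N8. The saddle point is early, and the path runs in one stage.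

Now the two ends of the new bond. The calculation has a charge of -0.05 e on C9 at the reactant end of the path beside a charge of 0.03 e on C9 at the transition state. The methylene end shows a charge of -0.42 e on C6 at the reactant end of the path beside a charge of -0.42 e on C6 at the transition state.

Next comes the height of the climb. Here the level is ωB97X-D/def2-TZVP//B3LYP-D3(BJ)/def2-SVP in the gas phase, energies are told in electronic energy and a barrier is measured from the minimum at the reactant end of the path, save where something else is named. Keeping the structures of the saddle point and of the minima on both sides as B3LYP-D3(BJ)/def2-SVP gave them, the barrier in electronic energy above the minimum at the reactant end of the path in the gas phase is 12.2 kcal/mol at B3LYP-D3(BJ)/def2-SVP, 13.6 kcal/mol at M06-2X/def2-TZVP, 12.0 kcal/mol at ωB97X-D/6-311+G(d,p), 12.7 kcal/mol at ωB97X-D/def2-SVP and 12.5 kcal/mol at ωB97X-D/def2-TZVP. Does a surrounding continuum move this barrier? At B3LYP-D3(BJ)/def2-SVP, in electronic energy, the SMD (solvation model based on density) continuum model of acetonitrile in place of the gas phase moves the barrier, counted from the reactant at its lowest located minimum, by 0.3 kcal/mol: the two values count as about the same. A second continuum medium comes next. At B3LYP-D3(BJ)/def2-SVP, in electronic energy, the SMD (solvation model based on density) continuum model of toluene in place of the gas phase moves the barrier, counted from the reactant at its lowest located minimum, by 0.2 kcal/mol: the two values count as about the same.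

Where does the step end? With the ring closed, the calculation arrives at a -44.7 kcal/mol reaction energy in electronic energy between the minima at the two ends of the path at ωB97X-D/def2-TZVP//B3LYP-D3(BJ)/def2-SVP in the gas phase.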